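Reading the drawing of the acetyl member first: `CC(=O)c1ccc[c:5]2c1[c:1]([C:9](=[O:6])[O-:2])[n:8][o:4]2>>CC(=O)c1ccc[c:5]([O-:4])c1[C:1]#[N:8].[C:9](=[O:6])=[O:2]`. C1 carries the carboxylate through C9. C1 is also bonded to the ring nitrogen N8, N8 to O4, and O4 to C5, and those four atoms sit in the five-membered ring. The acetyl group stands on a carbon of the six-membered ring, and that carbon is bonded to the fusion carbon carrying C1. The varied group therefore sits on no reacting atom and next to none. The nitro member, `O=C([O-])c1noc2cccc([N+](=O)[O-])c12`, has a nitro group on that carbon.

Two bonds break as drawn, C9-C1 and N8-O4, so C9 leaves with its two oxygens as carbon dioxide. C1 and N8 are left as the cyano group, and O4 stays on C5 as the anionic oxygen.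

The forecaster reasoned that the negative charge would move from the carboxylate oxygens into the ring and onto O4. It reasoned that a group pulling density out of the ring should stabilise this charge and lower the barrier. The forecaster judged that both groups would pull, with the nitro group the stronger of the two. The forecaster reasoned that the site was meta to O4, so the pull should run mainly through the bonds of the framework. The forecaster expected the nitro member to have the lower barrier, and it guessed a figure for the gap between the two members.

The level is ωB97M-V/def2-TZVP//B3LYP-D3(BJ)/ma-def2-SVP (with p functions on hydrogen) in a conductor-like polarizable continuum model of acetonitrile and the energies are given in electronic energy, unless something else is named; a barrier is counted from the reactant at its lowest located minimum; the geometries were optimised in that medium too. The blind forecast that the nitro member would have the lower barrier holds: the barrier in electronic energy above the reactant at its lowest located minimum at ωB97M-V/def2-TZVP//B3LYP-D3(BJ)/ma-def2-SVP (with p functions on hydrogen) in a conductor-like polarizable continuum model of acetonitrile for the acetyl member, 29.1 kcal/mol, is higher than that for the nitro member, 26.5 kcal/mol. And the size of the difference: the blind forecast of 1.5 kcal/mol for the gap by which the nitro member would lie below the other, both barriers taken in electronic energy above the reactant at its lowest located minimum at ωB97M-V/def2-TZVP//B3LYP-D3(BJ)/ma-def2-SVP (with p functions on hydrogen) in a conductor-like polarizable continuum model of acetonitrile, came out 1.1 kcal/mol too small, which counts as a hit. Worth writing down on its own: the barrier in electronic energy above the reactant at its lowest located minimum at ωB97M-V/def2-TZVP//B3LYP-D3(BJ)/ma-def2-SVP (with p functions on hydrogen) in a conductor-like polarizable continuum model of acetonitrile of the acetyl member lies 2.6 kcal/mol above that of the nitro member.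

Now the saddle points. How long are the two breaking bonds there? The acetyl member shows C9-C1 at 1.89 Å and N8-O4 at 2.04 Å at the transition state of the acetyl member, and the nitro member shows C9-C1 at 1.87 Å and N8-O4 at 2.00 Å at the transition state of the nitro member. Setting the ring bond of the two members side by side, N8-O4 at the transition state of the acetyl member, 2.04 Å, is longer than that bond at the transition state of the nitro member, 2.00 Å.

For how far the bonds have come, by bond order is meant the Wiberg bond order in the IAO basis, at B3LYP-D3(BJ)/ma-def2-SVP (with p functions on hydrogen). On that count, the two members are about the same in the C9-C1 distance, the mean share of their change in bond order that the two breaking bonds have made and the synchronicity, all at the transition state. As for the position along the path, the transition state is central in both members.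

Where the step ends: the reaction energy in electronic energy between the separate, relaxed molecules of the two sides at ωB97M-V/def2-TZVP//B3LYP-D3(BJ)/ma-def2-SVP (with p functions on hydrogen) in a conductor-like polarizable continuum model of acetonitrile for the acetyl member, -22.2 kcal/mol, is higher than that for the nitro member, -25.5 kcal/mol.

One last check on the pair, from the geometry's own level: the barrier in electronic energy above the reactant at its lowest located minimum at B3LYP-D3(BJ)/ma-def2-SVP (with p functions on hydrogen) in a conductor-like polarizable continuum model of acetonitrile for the acetyl member, 22.5 kcal/mol, is higher than that for the nitro member, 20.6 kcal/mol.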